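The question: how high is the barrier of the step `COC(=O)[C:3]1=[CH:9]C[CH:4]=[CH:1]1.COC(=O)C[CH:2]=[O:8]>>COC(=O)C[C@@H:2]1[C@@H:4]2C[C@@H:9]([C:3](C(=O)OC)=[CH:1]2)[O:8]1` at each of six levels of theory?

The five-membered ring of `COC(=O)[C:3]1=[CH:9]C[CH:4]=[CH:1]1` carries an ester group on C3, and C3 is bonded to both C9 and C1. C9 and C4 are the two ring carbons next to the ring methylene. In `COC(=O)C[CH:2]=[O:8]`, C2 is the aldehyde carbon, double-bonded to O8, and it bears a methylene group that carries another ester group. Reaching `COC(=O)C[C@@H:2]1[C@@H:4]2C[C@@H:9]([C:3](C(=O)OC)=[CH:1]2)[O:8]1` requires two new bonds: C4-C2 forms and C9-O8 forms. C2-O8 drops to a single bond, C4-C1 and C3-C9 each drop to a single bond, and C1-C3 rises to a double bond.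

The step drawn here, read from left to right, is a hetero-Diels-Alder reaction of a diene with a heterodienophile.

At the saddle point the reacting atoms form a ring of six atoms, and the shape is exo. The saddle point and the minima on both sides were optimised at B3LYP-D3(BJ)/def2-SVP, and every other level is a single point on those geometries. What does each change of level do to the barrier, and what barrier stands at each level?

What follows is electronic energy at B3LYP-D3(BJ)/def2-SVP in the gas phase, with each barrier counted from the separated molecules, wherever nothing else is named.

Begin with the dispersion term: at B3LYP-D3(BJ)/def2-SVP, in electronic energy, the D3(BJ) dispersion term lowers the barrier, counted from the separated molecules, by 8.3 kcal/mol. Keeping the functional of that term's level and taking another basis set, in electronic energy in the gas phase, the change from B3LYP-D3(BJ)/def2-SVP to B3LYP/6-31G(d)//B3LYP-D3(BJ)/def2-SVP raises the barrier, counted from the separated molecules, by 7.5 kcal/mol. A new functional on the basis set of the geometry's level comes next: in electronic energy in the gas phase, the change from B3LYP-D3(BJ)/def2-SVP to ωB97X-D/def2-SVP//B3LYP-D3(BJ)/def2-SVP raises the barrier, counted from the separated molecules, by 2.8 kcal/mol. The same functional on its other basis set is the following case: in electronic energy in the gas phase, the change from B3LYP-D3(BJ)/def2-SVP to ωB97X-D/def2-TZVP//B3LYP-D3(BJ)/def2-SVP raises the barrier, counted from the separated molecules, by 7.3 kcal/mol. Finally, for the remaining functional, in electronic energy in the gas phase, the change from B3LYP-D3(BJ)/def2-SVP to ωB97M-V/def2-TZVP//B3LYP-D3(BJ)/def2-SVP raises the barrier, counted from the separated molecules, by 4.4 kcal/mol.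

Now the barriers themselves, in the same sequence. The step starts from a barrier that comes to 16.2 kcal/mol above the separated molecules, in electronic energy at B3LYP-D3(BJ)/def2-SVP in the gas phase. With the dispersion term left out, the calculation finds a barrier that comes to 24.5 kcal/mol above the separated molecules, in electronic energy at B3LYP/def2-SVP//B3LYP-D3(BJ)/def2-SVP in the gas phase. The other basis set brings a barrier that comes to 23.7 kcal/mol above the separated molecules, in electronic energy at B3LYP/6-31G(d)//B3LYP-D3(BJ)/def2-SVP in the gas phase. The following entry is a barrier that comes to 19.0 kcal/mol above the separated molecules, in electronic energy at ωB97X-D/def2-SVP//B3LYP-D3(BJ)/def2-SVP in the gas phase. Its partner on the other basis set is a barrier that comes to 23.5 kcal/mol above the separated molecules, in electronic energy at ωB97X-D/def2-TZVP//B3LYP-D3(BJ)/def2-SVP in the gas phase. The series closes with a barrier that comes to 20.6 kcal/mol above the separated molecules, in electronic energy at ωB97M-V/def2-TZVP//B3LYP-D3(BJ)/def2-SVP in the gas phase.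

Where do the two ends of the step lie relative to each other? The step has a -12.1 kcal/mol reaction energy between the separate, relaxed molecules of the two sides, in electronic energy at B3LYP-D3(BJ)/def2-SVP in the gas phase. Leaving out the dispersion term yields a -5.0 kcal/mol reaction energy between the separate, relaxed molecules of the two sides, in electronic energy at B3LYP/def2-SVP//B3LYP-D3(BJ)/def2-SVP in the gas phase. The other basis set brings a -6.0 kcal/mol reaction energy between the separate, relaxed molecules of the two sides, in electronic energy at B3LYP/6-31G(d)//B3LYP-D3(BJ)/def2-SVP in the gas phase. Next stands a -16.8 kcal/mol reaction energy between the separate, relaxed molecules of the two sides, in electronic energy at ωB97X-D/def2-SVP//B3LYP-D3(BJ)/def2-SVP in the gas phase. Its partner is a -11.3 kcal/mol reaction energy between the separate, relaxed molecules of the two sides, in electronic energy at ωB97X-D/def2-TZVP//B3LYP-D3(BJ)/def2-SVP in the gas phase. The series ends with a -14.2 kcal/mol reaction energy between the separate, relaxed molecules of the two sides, in electronic energy at ωB97M-V/def2-TZVP//B3LYP-D3(BJ)/def2-SVP in the gas phase.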